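Notes to self on the cycloaddition `C[C:3]#[N+:5][O-:4].COC(=O)[C:6](CO)=[CH2:7]>>COC(=O)[C@:6]1(CO)[C:3](C)=[N:5][O:4][CH2:7]1`, forecast against calculation.

On seeing the structures, the forecaster thought of a ring closure in which both new bonds would be made within one transition state. What the drawing itself says: C3 bonds to C6, O4 bonds to C7, and the product holds a ring of five atoms built from C3, N5, O4, C7 and C6. C6 carries the ester group and the hydroxymethyl group; C7 is a methylene end. C3 carries a methyl group.

For the barrier, the forecaster reasoned that the ester group next to the double bond should make the alkene a good taker of electrons and should help C3 to engage. The forecaster argued that this way of pairing the ends would nevertheless cost something, since C3 would have to go to the fully substituted carbon, an end that the forecaster judged not to be helped by the polarization of the alkene. O4 was expected to have the easier job at the open methylene end. From the two effects the forecaster concluded that the barrier should be middling.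

For the geometry, the forecaster assumed that both forming bonds would still be long at the saddle point. It reasoned that the two groups on C6 should push C3 away and leave the carbon-carbon contact somewhat stretched, while O4 was expected to come closer to C7. Its two guessed lengths should therefore lie close to each other, with the carbon-carbon one the longer. The forecaster inferred from the long distances that the transition state would be early.

Now the calculation. Names to begin with: partner A is `C[C:3]#[N+:5][O-:4]`, which bears C3, O4 and N5, and partner B is `[CH2:7]=[C:6](CO)C(=O)OC`, which bears C6 and C7. The reacting atoms form a ring of five atoms at the saddle point, and the ester carbonyl group is s-trans to the reacting double bond beside it.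

Geometry is where I start. The optimised saddle point shows a C3-C6 distance of 2.27 Å at the transition state. The forecast of 2.25 Å for C3-C6 came out 0.02 Å too short, which counts as a hit. At the other end of the path this contact has settled to a C3-C6 distance of 1.53 Å at the product end of the path.

The second contact comes out as an O4-C7 distance of 2.10 Å at the transition state. On the oxygen side, the forecast of 2.20 Å for O4-C7 came out 0.10 Å too long, which counts as a hit. The finished ring has an O4-C7 distance of 1.44 Å at the product end of the path.

How do the bonds change along the path? Along the path the bonds change in one stage, and along the path O4-C7 and C3-C6 change together.

How much bonding is there at the saddle point? A convention is needed here: the bond orders are of Wiberg's kind, in the IAO basis and the charges are IAO charges, at B3LYP-D3(BJ)/def2-SVP. With that settled, C3-C6 has covered 28% of the way to its product bond order at the transition state, and O4-C7 has covered 35% of the way to its product bond order. Over the pair, on average the two forming bonds stand at 31% of their change in bond order. The bonds already present are worth a look too: the calculation has a bond order of 2.14 for C3-N5, a bond order of 1.51 for C6-C7 and a bond order of 1.36 for N5-O4. As to the place of the saddle point on the path, the blind forecast that the transition state would be early holds: the saddle point is early.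

Energies come next, and again a convention: what follows is electronic energy at ωB97M-V/def2-TZVP on geometries from B3LYP-D3(BJ)/def2-SVP in the gas phase wherever nothing else is named, with each barrier counted from the separated molecules.

What does it cost to bend each partner into its saddle-point shape? In the splitting of the barrier, the 20.2 kcal/mol of electronic energy to distort partner A, the 6.3 kcal/mol of electronic energy to distort partner B and the electronic interaction energy of -22.7 kcal/mol between them add up to the barrier of 3.8 kcal/mol in electronic energy above the separated molecules at B3LYP-D3(BJ)/def2-SVP in the gas phase. Worth noting for later that this splitting belongs to the level of the geometry.

The orbitals of the separate partners are also on hand: the gap from the HOMO of partner B to the LUMO of partner A at B3LYP-D3(BJ)/def2-SVP, 7.9 eV, is larger than the gap from the HOMO of partner A to the LUMO of partner B at B3LYP-D3(BJ)/def2-SVP, 5.3 eV.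

A continuum changes the picture as follows: going from the gas phase to the SMD (solvation model based on density) continuum model of toluene at B3LYP-D3(BJ)/def2-SVP, in electronic energy, raises the barrier, counted from the separated molecules, by 2.6 kcal/mol. For the other medium, going from the gas phase to the SMD (solvation model based on density) continuum model of acetonitrile at B3LYP-D3(BJ)/def2-SVP, in electronic energy, raises the barrier, counted from the separated molecules, by 3.6 kcal/mol.

Where the reaction ends up: the computed result is a reaction energy of -46.7 kcal/mol in electronic energy between the separate, relaxed molecules of the two sides at ωB97M-V/def2-TZVP//B3LYP-D3(BJ)/def2-SVP in the gas phase.

Finally the height of the climb itself, which depends on the method: keeping the structures of the saddle point and of the minima on both sides as B3LYP-D3(BJ)/def2-SVP gave them, the barrier in electronic energy above the separated molecules in the gas phase is 3.8 kcal/mol at B3LYP-D3(BJ)/def2-SVP, 11.5 kcal/mol at B3LYP/6-31G(d), 3.0 kcal/mol at B3LYP-D3(BJ)/6-31G(d), 10.0 kcal/mol at M06-2X/6-311+G(d,p) and 9.5 kcal/mol at ωB97M-V/def2-TZVP. The blind forecast of 14.0 kcal/mol for the barrier in electronic energy above the separated molecules at ωB97M-V/def2-TZVP//B3LYP-D3(BJ)/def2-SVP in the gas phase came out 4.5 kcal/mol too high.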